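Let us put both on the whiteboard: `O=C/[CH:6]=[C:4](/[C:9](=O)O)[NH2:11]>>O=C[CH:6]([C:9](=O)O)[C-:4]=[NH2+:11]` on the left and `Nc1c[nH][n:10][cH:7]1>>Nc1[cH+][nH][nH:10][c-:7]1` on the right. Which barrier does the calculation place higher, that of the carboxyl group shifting from one chain carbon to the next or that of the hydrogen shifting from a ring carbon to the neighbouring ring nitrogen, and by what gap in electronic energy and in free energy?

We begin with the first reaction. The starting molecule, `O=C/[CH:6]=[C:4](/[C:9](=O)O)[NH2:11]`, is an open chain. At one end sits an aldehyde group, and its carbon is bonded to C6, which carries one hydrogen. C6 is joined by a double bond to C4. C4 bears two groups: the amino nitrogen N11 with its two hydrogens, and C9, the carbon of a carboxylic acid group. We have an aldehyde, an alkene, an amine and an acid in one molecule. Now we read across the arrow. C9-C4 breaks and C9-C6 forms: the whole acid group leaves C4 and lands on C6, the carbon next door. C4-C6 drops to a single bond. C4-N11 rises to a double bond. In the product, `O=C[CH:6]([C:9](=O)O)[C-:4]=[NH2+:11]`, C6 is a saturated carbon with four partners: its hydrogen, the aldehyde carbon, C9 and C4. C4 keeps two partners, C6 and N11, and is drawn with a negative formal charge, while N11 keeps both hydrogens and is drawn with a positive one. The three carbons C9, C4 and C6 make up a ring of three at the saddle point, and N11 stands outside it. We count the bonds to hydrogen in the starting chain: one on the aldehyde carbon, one on C6, two on N11 and one on the acid oxygen, five in all, and each of them is still there on the right of the arrow.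

The second reaction starts from `Nc1c[nH][n:10][cH:7]1`. The molecule is a ring of five atoms, three carbons and two nitrogens that stand side by side, and an amino group hangs on the carbon that has ring carbons on both sides. One ring nitrogen carries a hydrogen; the other, N10, carries none. C7 is the ring carbon between N10 and the amino-bearing carbon, and it holds H7. Across the arrow C7-H7 breaks and N10-H7 forms. The ring stays closed and keeps its five atoms. In the product, `Nc1[cH+][nH][nH:10][c-:7]1`, both ring nitrogens carry a hydrogen, C7 has none and is drawn with a negative formal charge, and the other ring carbon with a hydrogen is drawn with a positive one. The bonds to hydrogen at the start are two on the amino group, one on the ring nitrogen, one on the far ring carbon and the one from C7 to H7, again five.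

Read off the board, the two have things in common. Each is one molecule rearranging within itself. Each moves a group from a carbon to the atom directly next to it. Each molecule has an amino group that keeps its two hydrogens, and each product is drawn with a negative formal charge on the carbon that the travelling group has left. They also part ways in much. One is a chain with three oxygen atoms; the other is a ring built of carbon and nitrogen. In the chain the traveller is a carbon with its two oxygens, and it lands on carbon; in the ring the traveller is a single hydrogen, and it lands on nitrogen. The positive formal charge sits on nitrogen in the chain product and on carbon in the ring product.

Sorted by what goes in, what moves and what comes out, one or more of the bonds that form or break in the second reaction end at a hydrogen atom, in the first reaction none does; both start from one molecule and end as one.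

The level is ωB97M-V/def2-TZVP on geometries from B3LYP-D3(BJ)/def2-SVP in the gas phase throughout; each barrier is counted from the minimum at the reactant end of the path. A frequency calculation at B3LYP-D3(BJ)/def2-SVP gives the zero-point and thermal terms; the temperature is 298.15 K. From electronic energy to free energy, the first reaction's barrier in kcal/mol reads 72.4 (electronic energy), 70.5 (zero-point energy added), 70.4 (enthalpy), 70.9 (free energy, harmonic, 1 atm), 70.6 (free energy, low modes after Grimme, 1 M). The barrier of the second reaction, kind by kind, in kcal/mol: 77.2 (electronic energy), 73.3 (with zero-point energy), 73.3 (enthalpy), 73.3 (free energy, harmonic, 1 atm), 73.3 (free energy, low modes after Grimme, 1 M). From 1 atm to 1 M neither free-energy barrier moves: in each reaction one species becomes one saddle point. The low modes' treatment after Grimme moves the first reaction's barrier by about -0.2 and the second's by about 0.0 kcal/mol in the last step, apart from the standard state.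

In the calculation, adding zero-point energy moves the second reaction's barrier by -3.9 and the first reaction's by -1.9 kcal/mol: the second reaction's step is the lower by 2.0 kcal/mol. Going by the stretches of the bonds to hydrogen that we counted, above 2,500 cm-1 the first reaction has five modes in the reactant and five at the saddle point, the second five and four; in both the first count equals the number of bonds to hydrogen atoms. With C7-H7 the bond to hydrogen that breaks, the modes above 2,500 cm-1 move the first reaction's barrier by -0.2 and the second's by -4.7 kcal/mol: the second reaction's part is the lower by 4.5 kcal/mol; all other modes together move the first's by -1.7 and the second's by +0.8 kcal/mol. One drawing moves a hydrogen and the other a carboxyl carbon, and as in 79 of 100 pairs of this kind, the reaction with a hydrogen among the atoms whose bonds form or break has the lower zero-point step. The modes above 2,500 cm-1 are the stretches of the bonds to hydrogen; in the second reaction the hydrogen whose bond breaks has no such stretch at the saddle point, and that stretch's zero-point energy comes off the barrier. For the carboxyl shift and its ring of three, among the 665 reactions from one molecule with no hydrogen among the atoms whose bonds form or break, whose changing bonds close a ring of three, the zero-point step has a median of -1.8 and its first and last tenth at -2.6 and -1.0 kcal/mol: the first reaction's, -1.9 kcal/mol, lies between these two tenths. Turning to the hop of the hydrogen from ring carbon to ring nitrogen, among the 624 reactions from one molecule, where a hydrogen goes from carbon to nitrogen, the zero-point step has a median of -3.9 and its first and last tenth at -4.9 and -3.1 kcal/mol: the second reaction's, -3.9 kcal/mol, lies between these two tenths. Back at the carboxyl shift against the hydrogen shift, the second reaction's barrier is the higher in both: by 4.8 kcal/mol in electronic energy and by 2.7 kcal/mol in free energy (low modes after Grimme, 1 M), a gap narrower by 2.1 kcal/mol.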